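Exam question: when the azide `COC(=O)N=[N+]=[N-]` adds across the carbon-carbon double bond of the aldehyde `C/C=C/C=O`, which nitrogen end takes the formyl-bearing carbon, and how high is the barrier for each choice?

Answer. Start from the labelled partners. In `COC(=O)[N:2]=[N+:4]=[N-:7]` the nitrogen chain runs N2, N4, N7: N2 carries the ester group and N7 is the terminal nitrogen. In `C/[CH:8]=[CH:9]/C=O` the double bond joins C8, which carries the methyl group, to C9, which carries the formyl group. N2 and N7 are the two ends that can take up carbon, and C8 and C9 are the two carbons on offer, which leaves two ways of pairing them.

One pairing is the path called formyl-bearing carbon at terminal nitrogen, drawn as `COC(=O)[N:2]=[N+:4]=[N-:7].C/[CH:8]=[CH:9]/C=O>>COC(=O)[N:2]1[N:4]=[N:7][C@@H:9](C=O)[C@@H:8]1C`: N2-C8 and N7-C9 form. The other is the path called formyl-bearing carbon at substituted nitrogen, drawn as `COC(=O)[N:2]=[N+:4]=[N-:7].C/[CH:8]=[CH:9]/C=O>>COC(=O)[N:2]1[N:4]=[N:7][C@H:8](C)[C@H:9]1C=O`: N2-C9 and N7-C8 form. Each product is a ring of five atoms, three nitrogens and two carbons, with N4 in the middle of the nitrogen chain. In both, N2-N4 drops to a single bond and C8-C9 drops to a single bond. The two products carry the same groups; they differ in which ring carbon, the one next to N2 or the one next to N7, holds the formyl group.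

Three questions are open. How do the two new bonds stand at each transition state? What barrier does each path have? And what separates the two transition states?

Each path runs through one transition state, and in both the reacting atoms form a ring of five atoms, with the carbonyl group on C9 s-cis: its oxygen lies on the same side of its bond to C9 as the double bond C8-C9. Which of the two forming bonds is the shorter at each saddle point, and on which carbon does it end? Take the pairing with N7 on C9. N2-C8 at the transition state of the formyl-bearing carbon at terminal nitrogen path, 2.07 Å, is shorter than N7-C9, 2.28 Å. Now the pairing with N7 on C8. N2-C9 at the transition state of the formyl-bearing carbon at substituted nitrogen path, 2.16 Å, is longer than N7-C8, 2.05 Å.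

With the structures described, the energies come next, and one convention covers them: unless the sentence names something else, read every energy as electronic energy at ωB97M-V/def2-TZVP on geometries from B3LYP-D3(BJ)/def2-SVP in the gas phase and every barrier as measured from the separated molecules. Side by side, going from the formyl-bearing carbon at terminal nitrogen path to the formyl-bearing carbon at substituted nitrogen path raises the barrier in electronic energy above the separated molecules at ωB97M-V/def2-TZVP//B3LYP-D3(BJ)/def2-SVP in the gas phase by 3.8 kcal/mol, from 19.6 kcal/mol to 23.4 kcal/mol. The formyl-bearing carbon at terminal nitrogen path is favoured over the formyl-bearing carbon at substituted nitrogen path, of the paths computed.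

What of the two ring products themselves, which hold the same atoms and the same groups? The reaction energy in electronic energy between the separate, relaxed molecules of the two sides at ωB97M-V/def2-TZVP//B3LYP-D3(BJ)/def2-SVP in the gas phase on the formyl-bearing carbon at terminal nitrogen path, -27.0 kcal/mol, and that on the formyl-bearing carbon at substituted nitrogen path, -27.1 kcal/mol, are about the same.

That leaves the transition states. How far have the bonds come at each one? For the measure of that, the bond orders are of Wiberg's kind, in the IAO basis, at B3LYP-D3(BJ)/def2-SVP. The transition state is early in both paths, and the two paths are about the same in the mean share of their change in bond order that the two forming bonds have made and the synchronicity, all at the transition state. What does differ is the pairing itself: C9, with the formyl group, meets N7 on one path and N2 on the other, and C8, with the methyl group, meets the remaining nitrogen.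

A second pair of barriers for these two saddle points stands beside the first: the barrier in electronic energy above the separated molecules at B3LYP-D3(BJ)/def2-SVP in the gas phase on the formyl-bearing carbon at substituted nitrogen path, 15.9 kcal/mol, is higher than that on the formyl-bearing carbon at terminal nitrogen path, 12.2 kcal/mol.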